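Look at the ring in `C[C@@H:5]1[CH:1]=[C:8](Oc2ccccc2)[CH2:6][N:9]=[N:3]1` with me. It has six atoms, and two of them are nitrogens joined by a double bond. Now take the atoms beside that pair. C5, on N3, carries a methyl group; C6, on N9, is a plain methylene carbon. Next along from C5 stands C1, doubly bonded to C8, and C8 carries the phenoxy group. What does the drawn step do with all this? Here it is: `C[C@@H:5]1[CH:1]=[C:8](Oc2ccccc2)[CH2:6][N:9]=[N:3]1>>C/[CH:5]=[CH:1]/[C:8](Oc1ccccc1)=[CH2:6].[N:9]#[N:3]`.

As drawn, from left to right, this step is a retro-Diels-Alder loss of dinitrogen from a 3,6-dihydropyridazine to a diene.

Now read the bonds. C5-N3 breaks and C6-N9 breaks. C5-C1 rises to a double bond, C8-C6 rises to a double bond, and C1-C8 drops to a single bond. N9 and N3 leave as dinitrogen, with N9-N3 now a triple bond. The methyl group stays on C5 and the phenoxy group stays on C8.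

So what is open? How high is the barrier of this step? And when you quote that barrier, what exactly are you quoting: counted from where, and with which method?

Energies are given in electronic energy at ωB97M-V/def2-TZVP//B3LYP-D3(BJ)/def2-SVP in the gas phase, unless something else is named, and a barrier is counted from the reactant at its lowest located minimum. In the calculation, this step has a barrier in electronic energy above the reactant at its lowest located minimum at ωB97M-V/def2-TZVP//B3LYP-D3(BJ)/def2-SVP in the gas phase that comes to 12.8 kcal/mol.

Is that the only number you can quote? Ask where the count starts. Here a single molecule reacts, with no partner to count from. The path, though, begins at a minimum at its reactant end, and that minimum is a starting point of its own. Counted from it, the saddle point has a barrier in electronic energy above the minimum at the reactant end of the path at ωB97M-V/def2-TZVP//B3LYP-D3(BJ)/def2-SVP in the gas phase that comes to 11.9 kcal/mol.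

And the method? Hold the structures fixed and change only the way the energy is evaluated. Keeping the structures of the saddle point and of the minima on both sides as B3LYP-D3(BJ)/def2-SVP gave them, the barrier in electronic energy above the reactant at its lowest located minimum in the gas phase is 9.2 kcal/mol at B3LYP-D3(BJ)/def2-SVP, 12.0 kcal/mol at M06-2X/6-31G(d), 13.0 kcal/mol at PBE0-D3(BJ)/def2-SVP, 13.3 kcal/mol at ωB97X-D/6-311+G(d,p) and 12.8 kcal/mol at ωB97M-V/def2-TZVP.

How far does each method move the barrier from the one that made the geometries? Take them in turn. Set against B3LYP-D3(BJ)/def2-SVP, M06-2X/6-31G(d)//B3LYP-D3(BJ)/def2-SVP raises the barrier, counted from the reactant at its lowest located minimum, by 2.8 kcal/mol, both in electronic energy in the gas phase. And the next one? Set against B3LYP-D3(BJ)/def2-SVP, PBE0-D3(BJ)/def2-SVP//B3LYP-D3(BJ)/def2-SVP raises the barrier, counted from the reactant at its lowest located minimum, by 3.8 kcal/mol, both in electronic energy in the gas phase. And the one after that? Set against B3LYP-D3(BJ)/def2-SVP, ωB97X-D/6-311+G(d,p)//B3LYP-D3(BJ)/def2-SVP raises the barrier, counted from the reactant at its lowest located minimum, by 4.1 kcal/mol, both in electronic energy in the gas phase.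

Where does the step lead? The step ends with a reaction energy of -38.2 kcal/mol in electronic energy between the minima at the two ends of the path at ωB97M-V/def2-TZVP//B3LYP-D3(BJ)/def2-SVP in the gas phase. The path shows a reaction energy of -34.1 kcal/mol in electronic energy between the minima at the two ends of the path at B3LYP-D3(BJ)/def2-SVP in the gas phase.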